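Student: What does this step do to its atoms, and how should I read its barrier?

Tutor: Let us begin with the groups on the reacting atoms, as drawn here: `N#C[C:3]#[N+:7][N-:5][C:8]1=[C:4]([CH3:9])CCCC1>>N#C/[CH:3]=[N:7]/[N:5]=[C:8]1/CCCC[C:4]1=[CH2:9]`. As drawn, from left to right, this step is a [1,6] shift of hydrogen from a methyl group, cis to the dipole on the far carbon of the vinyl group, to the nitrile carbon of an N-vinyl nitrile imine, giving an azine. This shift is one of two rival steps of this nitrile imine, and this calculation does not show it to beat the other, ring closure to a 4H-pyrazole.

On the left, C9 is a methyl group on C4, and a double bond joins C4 to C8, both of them members of a six-membered ring of carbon atoms. C8 bears N5, which carries the formal negative charge. N5 is bound to N7, which carries the formal positive charge. A triple bond joins N7 to C3, and C3 bears the cyano group and no hydrogen. On the right stands a molecule with no formal charges. H9 passes from C9 to C3: the H9-C9 bond breaks and the H9-C3 bond forms. The C9-C4 bond rises to a double bond, which makes C9 a methylene end on the ring. The C4-C8 bond drops to a single bond. The C8-N5 bond rises to a double bond. At the other end of the chain, C3 now holds the former H9 and the cyano group, and a double bond joins it to N7.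

As its zero a barrier has the reactant at its lowest located minimum; no structure was relaxed in a solvent model: each such model acts on the gas-phase geometries as they are; every barrier here is an electronic energy at B3LYP-D3(BJ)/def2-SVP. In the gas phase this step's barrier is 28.3 kcal/mol; in a conductor-like polarizable continuum model of toluene it is 27.8 kcal/mol, and the shift is -0.5 kcal/mol. Across the 99 steps counted in this class, the barrier shifts by a median of -0.3 kcal/mol, in eight of ten steps by -0.5 kcal/mol to -0.1 kcal/mol; this step, itself counted, lies at the lower edge of that span. If a further step of this class is in question, the class's rule gives that step's barrier in the conductor-like model of toluene as the one in the gas phase less 0.3 kcal/mol, the margin being 0.2 kcal/mol (so far does the span reach from its median); that margin is on the change of medium alone; at 0.2 kcal/mol the margin is over half of the median's 0.3 kcal/mol: the rule says which way the barrier shifts rather than how far. This step's barrier by the rule is 28.3 kcal/mol less 0.3 kcal/mol, which is 28.0 kcal/mol; the barrier computed in the conductor-like model of toluene is 27.8 kcal/mol; the gap, 0.2 kcal/mol, lies inside the margin; with nothing taken off the gap would be 0.5 kcal/mol.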